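The question: which bonds change when this nitrile oxide adds to this acrylamide, and what barrier does the calculation give for the step?

The reaction is `CC(=O)[C:9]#[N+:3][O-:8].CN(C)C(=O)[CH:6]=[CH2:5]>>CC(=O)[C:9]1=[N:3][O:8][CH2:5][C@H:6]1C(=O)N(C)C`. On the left, C9 carries an acetyl group through its carbonyl carbon and is joined to N3 by a triple bond. N3 bears the formal plus charge and is joined to O8, which bears the formal minus charge, so C9, N3 and O8 make a chain of three atoms with a carbon end and an oxygen end. In the alkene, C6 carries one hydrogen and the carbonyl carbon of a dimethylamide group, while C5 is a methylene end with two hydrogens, joined to C6 by a double bond. Each carbonyl carbon thus stands directly on a reacting carbon: the acetyl one on C9, the amide one on C6.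

The product as drawn shows which ends meet: C9 is bonded to C6, and O8 is bonded to C5. Two bonds form in the same step. The product `CC(=O)[C:9]1=[N:3][O:8][CH2:5][C@H:6]1C(=O)N(C)C` holds a five-membered ring of C9, N3, O8, C5 and C6, and it bears no formal charges. In that ring N3 has a double bond to C9 and a single bond to O8. The acetyl group stays on C9 and the dimethylamide group stays on C6, so the two groups stand on neighbouring ring atoms. C6 now has four different neighbours and is drawn with one configuration. At the transition state, the reacting atoms form a ring of five atoms.

Each number in a solvent rests on single points at the gas-phase geometries, in electronic energy at B3LYP-D3(BJ)/def2-SVP, and is set against the gas phase; the barrier is counted from the complex of the two partners; up to 0.5 kcal/mol counts as about the same. The calculation gives a barrier of 14.3 kcal/mol in the gas phase. With the conductor-like model, acetonitrile lowers the barrier by 1.2 kcal/mol; toluene lowers it by 0.6 kcal/mol. With SMD, acetonitrile lowers the barrier by 1.0 kcal/mol; toluene lowers it by 0.2 kcal/mol: the second counts as about the same as in the gas phase. For each solvent the two continuum models, the conductor-like one and SMD, give barriers within 0.5 kcal/mol of each other. The charges are IAO charges. The labelled atoms are C9, N3 and O8 of the nitrile oxide and C6 and C5 of the alkene: C9-C6 and O8-C5 form there, C9-N3 drops to a double bond, and C6-C5 drops to a single bond. Signs aside, the labelled atoms bear 0.21 e less charge at the transition state than at the reactant end of the path. Take 100 steps computed alike whose labelled atoms bear over 0.10 e less charge, signs aside, at the transition state: acetonitrile in the conductor-like model lowers the barrier in 31 of them, leaves it about the same in 38 and raises it in 31; this step is among the 31 with the lower barrier; in SMD acetonitrile lowers this step's barrier.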